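Seeing the two structures, the forecaster thought at once of a hydrogen walking round a cyclopentadiene ring. The starting material is `[CH:6]1=[CH:9][CH:1](C2CC2)[CH:7]=[CH:4]1`, a five-membered ring with two double bonds and one saturated carbon, C1. That carbon carries both the cyclopropyl group and the hydrogen H1. In the product, `[CH:6]1=[CH:4][CH2:7][C:1](C2CC2)=[CH:9]1`, the hydrogen sits on the ring neighbour C7, and C1 has become part of the diene with the cyclopropyl group still attached. Written with labels, the step is `C1CC1[C@@H:1]1[CH:9]=[CH:6][CH:4]=[CH:7]1>>C1CC1[C:1]1=[CH:9][CH:6]=[CH:4][CH2:7]1`. The H1-C1 bond breaks and the H1-C7 bond forms. Around the ring the double bonds move over by one place: C1-C9 rises to a double bond and C9-C6 drops to a single bond. On the other side, C6-C4 rises to a double bond and C4-C7 drops to a single bond.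

The forecaster reasoned that the cyclopropyl group would end up next to the diene and should stabilise the product. It reasoned that a share of that stabilisation should already be felt at the transition state. The barrier was therefore expected to lie somewhat under that of the same shift in the ring without a substituent.

For the geometry, the forecaster pictured H1 bridging C1 and C7 in the transition state. It reasoned that the hydrogen would have to stand roughly equidistant from the two carbons, with both bonds stretched. The forecaster argued that the two carbons are alike and that the energy change of the step should be small. The breaking bond was expected to be a touch shorter than the forming one. As for where the saddle point would lie on the way from reactant to product, the forecaster concluded that it would be central.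

Now to the calculation, beginning with the geometry. The hydrogen starts out with H1-C1 at 1.11 Å at the reactant end of the path. The optimised saddle point has H1-C1 at 1.31 Å at the transition state. For this breaking bond, the forecast of 1.40 Å for H1-C1 came out 0.09 Å too long, which counts as a hit. Its partner on the other side of the bridge appears as H1-C7 at 1.33 Å. The forecast of 1.44 Å for H1-C7 came out 0.11 Å too long, which counts as a hit. Once the shift is complete the new bond stands as H1-C7 at 1.11 Å at the product end of the path.

Lengths are one way to see how much of the change has happened, and bond orders are another. A word on terms: by bond order is meant the Wiberg bond order in the IAO basis, by charge the IAO charge. At the bridge the analysis finds H1-C1 with a bond order of 0.45 at the transition state and H1-C7 with a bond order of 0.42. Counted as progress, H1-C1 has covered 50% of the way to its product bond order, and H1-C7 has covered 46% of the way to its product bond order. The ring bonds are in between single and double: there is C1-C9 with a bond order of 1.32 and C9-C6 with a bond order of 1.47, and on the other flank C6-C4 with a bond order of 1.44 and C4-C7 with a bond order of 1.38. On the question of where the saddle point lies, the blind forecast that the transition state would be central holds: the saddle point is central.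

That leaves the energy. The convention is this: energies are given in enthalpy at B3LYP-D3(BJ)/def2-SVP in the gas phase, unless something else is named, and a barrier is counted from the minimum at the reactant end of the path. The two ends of the step are separated by a -5.3 kcal/mol reaction energy in enthalpy between the minima at the two ends of the path at B3LYP-D3(BJ)/def2-SVP in the gas phase. To move the hydrogen across, the molecule has to pass a 21.1 kcal/mol barrier in enthalpy above the minimum at the reactant end of the path at B3LYP-D3(BJ)/def2-SVP in the gas phase. Regarding that height, the blind forecast of 25.0 kcal/mol for the barrier in enthalpy above the minimum at the reactant end of the path at B3LYP-D3(BJ)/def2-SVP in the gas phase came out 3.9 kcal/mol too high.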